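`COC(OC)/[C:8](=[CH:4]/[CH:9]=[CH2:2])[CH:1]=[CH2:7]>>COC(OC)[C:8]1=[CH:1][CH2:7][CH2:2][CH:9]=[CH:4]1`

`N#Cc1cccc(/[C:8](=[CH:4]/[CH:9]=[CH2:2])[CH:1]=[CH2:7])c1>>N#Cc1cccc([C:8]2=[CH:1][CH2:7][CH2:2][CH:9]=[CH:4]2)c1`

One class holds both reactions shown: taken from left to right as drawn, either one is a 6 pi electrocyclic ring closure.

The single change between the two reactions is the group on C8: a carbon bearing two methoxy groups in the dimethoxymethyl member, a benzene ring with a cyano group meta to C8 in the 3-cyanophenyl member. The left-hand side of each member is an open carbon chain that runs C7, C1, C8, C4, C9, C2, with the group on C8 as its one branch. The right-hand side is a six-membered carbon ring bearing that group. The right-hand side has one bond that the left-hand side lacks altogether: C2-C7, a new bond between the two chain ends. Of the three double bonds on the left-hand side, C1-C7, C2-C9 and C4-C8, each drops to a single bond. C8-C1 and C9-C4, single on the left-hand side, each rises to a double bond. On both sides the varied group stands on C8, an atom in both C4-C8 and C8-C1, two bonds from C7 and three from C2. The carbon by which the group is attached stands next to C8 in either member; the methoxy groups and the cyano group lie further off.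

One definition serves both members: right-hand side less left-hand side, taken between the reactant and the product, each at its lowest located minimum; the four numbers rest on the structures optimised in the gas phase; two reaction energies within 1.0 kcal/mol of each other are too close to call; otherwise the more negative one is named as the lower; the four reaction energies are electronic energies, computed at B3LYP-D3(BJ)/def2-SVP.

For the reaction energy in the gas phase the calculation returns -20.5 kcal/mol for the dimethoxymethyl member and -18.8 kcal/mol for the 3-cyanophenyl member; the two differ by 1.7 kcal/mol, with the dimethoxymethyl member the lower.

Taken in a conductor-like polarizable continuum model of acetonitrile, the reaction energy is -18.9 kcal/mol in the dimethoxymethyl member's case and -18.2 kcal/mol in the 3-cyanophenyl member's; the two differ by 0.7 kcal/mol: too close to call.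

The difference, the 3-cyanophenyl member's reaction energy less the dimethoxymethyl member's, is what a formal exchange would cost or give: the 3-cyanophenyl member's reaction forwards together with the dimethoxymethyl member's backwards.

On going from the gas phase to the conductor-like model of acetonitrile the reaction energy of the dimethoxymethyl member shifts by +1.6 kcal/mol, the one of the 3-cyanophenyl member by +0.6 kcal/mol; the difference was +1.7 kcal/mol and becomes +0.7 kcal/mol: a change of 1.0 kcal/mol.

The count for this class covers 108 pairs built from 88 reactions: the median sizes are 0.4 kcal/mol for the shift of a reaction energy and 0.2 kcal/mol for the change of a difference; in eight pairs out of ten the change stays at 0.6 kcal/mol or less; a lower member is named in the gas phase in 81 pairs; in the conductor-like model of acetonitrile that member stays lower in 73, gives way in none, and the call is too close in 8; that count includes this pair.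

On a further pair from this class, the difference in the gas phase is kept as the estimate in the conductor-like model of acetonitrile, with 0.6 kcal/mol either way covering eight cases out of ten; the lower member stays the lower in 73 of 81 pairs that can be ranked; one reaction energy alone shifts by 0.4 kcal/mol in the median, at least double the 0.2 kcal/mol of a difference; the accuracy of the continuum model is not what these counts test.

The rule, applied to this pair, misses by 1.0 kcal/mol, outside the 0.6 kcal/mol allowed; the ranking that can be given in the gas phase, with the dimethoxymethyl member lower, is too close to call in the conductor-like model of acetonitrile.

How often such an estimate holds was counted on some computed cases of the class; for further cases it may hold less often.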